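`Brc1ccc([S@:1]([S:9][CH3:7])=[O:3])cc1>>[CH2:7]=[S:9].Brc1ccc([S:1][OH:3])cc1`

`COC(OC)[S@@:1](=[O:3])[S:9][CH3:7]>>COC(OC)[S:1][OH:3].[S:9]=[CH2:7]`

The two reactions drawn here belong to one class: read from left to right, each is a syn elimination of a thiosulfinate over five centres, giving a thiocarbonyl compound and a sulfenic acid.

The working end is identical in both reactions. Each starting molecule has a sulfur, S1, that carries an oxygen, O3, and is joined to a second sulfur, S9, and S9 carries a methyl group with C7 as its carbon. One hydrogen of that methyl group, H7, ends up on O3: the H7-C7 bond breaks and the H7-O3 bond forms. The S9-S1 bond breaks as well, which cuts the molecule in two, the C7-S9 bond rises to a double bond, and the S1-O3 bond drops to a single bond.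

The one thing changed is the group on S1. In the 4-bromophenyl member it is a benzene ring joined to S1 through a ring carbon, with a bromine para to S1. In the dimethoxymethyl member it is a single carbon bearing two methoxy groups and a hydrogen. In both members the group is attached directly to S1, an atom of a bond that breaks.

One product is common to both reactions: the thiocarbonyl compound made up of C7, S9 and the two remaining methyl hydrogens. The other is a sulfenic acid, in which S1 keeps its group and carries the new hydroxyl group.

Both members' barriers are counted from the reactant at its lowest located minimum; two barriers that lie 1.0 kcal/mol or less apart count as too close to call; the level and the medium stay the same throughout: B3LYP-D3(BJ)/def2-SVP, in the gas phase; both kinds of energy rest on the geometries computed at B3LYP-D3(BJ)/def2-SVP, and the harmonic frequencies are computed there too; a zero-point-corrected energy holds the electronic energy and the zero-point energy of the harmonic vibrations.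

For the 4-bromophenyl member the barrier in electronic energy is 18.3 kcal/mol, for the dimethoxymethyl member it is 17.1 kcal/mol: the dimethoxymethyl member has the lower one, by 1.2 kcal/mol.

In the zero-point-corrected energy, the 4-bromophenyl member has a barrier of 14.8 kcal/mol and the dimethoxymethyl member one of 13.8 kcal/mol; at 1.0 kcal/mol apart the two are too close to call.

With the change of the kind of energy the 4-bromophenyl member's barrier moves by -3.5 kcal/mol and the dimethoxymethyl member's by -3.3 kcal/mol: the gap (the dimethoxymethyl member's barrier less the 4-bromophenyl member's) goes from -1.2 kcal/mol to -1.0 kcal/mol and so moves by 0.2 kcal/mol.

With 64 pairs of 51 reactions of this class counted, the sizes of the moves have these medians: 3.5 kcal/mol for a barrier, 0.1 kcal/mol for a gap; for eight of ten gaps the move is 0.2 kcal/mol or less; the order that is called in electronic energy, in 32 pairs, stands in the zero-point-corrected energy in 30, is turned round in none and is too close to call in 2; the count holds this pair too.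

Turning to a further pair of the class, take the gap in electronic energy as the estimate of the gap in the zero-point-corrected energy, usually to within 0.2 kcal/mol; the barriers themselves move at least twice as far: 3.5 kcal/mol in the median against 0.1 kcal/mol; how true the harmonic treatment is lies outside these numbers.

The gap of this pair moves by 0.2 kcal/mol, which lies within the 0.2 kcal/mol of eight in ten; the order of the two is called in electronic energy and too close to call in the zero-point-corrected energy.

How often such an estimate holds was counted on some computed cases of the class; for further cases it may hold less often.

Oxidised sulfur needs a larger basis than def2-SVP. Outside that comparison, on the same geometries, the more reliable ωB97M-V/def2-TZVP gives electronic barriers of 29.9 kcal/mol for the 4-bromophenyl member and 28.3 kcal/mol for the dimethoxymethyl member.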